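Start with what the drawing alone can vouch for, and set the whole change down: `COC/[CH:3]=[S+:9]/[O-:8].CC(=O)[C:6]#[CH:5]>>COC[C@H:3]1[S:9][O:8][C:6](C(C)=O)=[CH:5]1`. As drawn, from left to right, this step is a 1,3-dipolar cycloaddition of a sulfine (a thiocarbonyl oxide) to an alkyne. In the sulfine, C3 carries one hydrogen and a methoxymethyl group and is joined by a double bond to S9. S9 bears the formal positive charge, and O8, bonded to S9, bears the formal negative one. In the alkyne, C5 and C6 are the two ends of the triple bond: C5 is the terminal carbon with its hydrogen, and C6 bears the acetyl group.

On the right of the arrow, S9, O8, C6, C5 and C3 stand in a ring of five atoms. The acetyl group is still on C6, the hydrogen is still on C5, and the methoxymethyl group is still on C3, which is now a stereocentre. S9 and O8 are drawn there with no formal charge. Two bonds form, C3-C5 and O8-C6. C3-S9 drops to a single bond. C5-C6, drawn triple on the left, is drawn double on the right. So C3 has to reach the carbon that bears the hydrogen, and O8 has to reach the carbon that bears the acetyl group.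

That much is safe, and it is all that the drawing can give. What has to be established is another matter. Where along the path does the transition state lie? How high is it? Do the two new bonds change together or one after the other? How many stages does the path have?

Answers need numbers, and numbers need their terms fixed. What follows is electronic energy at B3LYP-D3(BJ)/def2-SVP in the gas phase wherever nothing else is named, with each barrier counted from the complex of the two partners. Bond orders are Wiberg bond orders in the IAO basis and charges are IAO charges.

The place to begin looking is the gap between the partners: the distance C3-C5, the distance O8-C6, and the bond order of each. At 25% of the stretch of the path in which the bonds change the electronic energy at B3LYP-D3(BJ)/def2-SVP in the gas phase is 14.2 kcal/mol above the complex of the two partners, with C3-C5 at 2.20 Å (bond order 0.28), O8-C6 at 2.48 Å (0.13).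

The next thing to pin down is the saddle point. Where on that stretch does it stand? The transition state lies at 33% of the stretch of the path in which the bonds change. And how is that position to be judged by the bond changes themselves? Judged by how far the bond changes have come, the transition state is early.

How much energy does it take to get there? The climb comes out as a barrier in electronic energy above the complex of the two partners at B3LYP-D3(BJ)/def2-SVP in the gas phase that comes to 15.0 kcal/mol. A second opinion on that height is a barrier in electronic energy above the complex of the two partners at ωB97M-V/def2-TZVP//B3LYP-D3(BJ)/def2-SVP in the gas phase that comes to 23.7 kcal/mol.

Now the sequence, which a sceptic wants to see stated bond by bond. Do C3-C5 and O8-C6 change together, or does one run ahead of the other? Along the path C3-C5 changes before O8-C6. At what places on the stretch does each reach the middle of its change? C3-C5 reaches half of its change at 38% of the stretch of the path in which the bonds change, and O8-C6 reaches half of its change at 64% of that stretch. And at the saddle point itself, which of the two stands further on? At the transition state, C3-C5 is further along than O8-C6.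

Does the path stop anywhere on the way, or is it a single run? The path runs in one stage.

What remains is a look at the same two distances and bond orders at the far side of the stretch. At 99% of the stretch of the path in which the bonds change the electronic energy at B3LYP-D3(BJ)/def2-SVP in the gas phase is 39.1 kcal/mol below the complex of the two partners, with C3-C5 at 1.55 Å (bond order 0.99), O8-C6 at 1.41 Å (0.99). At 99% of that stretch the path is not yet at its end: the energy there lies 22.3 kcal/mol above the minimum at the product end of the path. The step as a whole carries a reaction energy of -61.4 kcal/mol in electronic energy between the minima at the two ends of the path at B3LYP-D3(BJ)/def2-SVP in the gas phase. A basis as small as def2-SVP describes oxidised sulfur poorly. B3LYP-D3(BJ)/def2-SVP puts this step's reaction energy too low: on the same geometries ωB97M-V/def2-TZVP gives -50.0 kcal/mol.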